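`C/[N:2]=[C:6](\C)[CH-:9][N+:8]#[C:1]c1ccccc1`

The bonds to be made and broken all lie along one open chain of five atoms, N2, C6, C9, N8 and C1, in this reaction: `C/[N:2]=[C:6](\C)[CH-:9][N+:8]#[C:1]c1ccccc1>>C[n:2]1[c:6](C)[cH:9][n:8][c:1]1-c1ccccc1`. C1-N2 is the one new bond, and it closes the chain into a ring. No bond breaks outright and no atom leaves: reactant and product hold the same atoms. The other three changes are changes of bond order. C1-N8 drops to a double bond from the triple bond drawn in the reactant. C6-N2 drops to a single bond. C9-C6 rises to a double bond.

Now the reactant as drawn. N2 carries a methyl group and is double-bonded to C6, which carries the second methyl group. C6 is joined to C9, a carbon with one hydrogen and the formal minus charge. C9 is joined to N8, which has the formal plus charge, and N8 is triple-bonded to C1, which carries the phenyl ring. I read the stretch from C9 to C1 as a nitrile ylide, with an imine attached at its carbanion end. C1 has two neighbours as drawn, N8 and a phenyl carbon. N2 also has two, the methyl carbon and C6. Joining C1 to N2 gives each of them a third neighbour.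

Both formal charges are gone from the product as drawn, and the ring is a five-membered imidazole made of N2, C6, C9, N8 and C1. The two methyl groups stand on the neighbouring ring atoms N2 and C6, the phenyl ring stands on C1 between N2 and N8, and C9 keeps its hydrogen. The phenyl ring and the two methyl groups stay attached where they are throughout.

How high is the pass from this open chain to the ring?

Each number in a solvent rests on single points at the gas-phase geometries, in electronic energy at B3LYP-D3(BJ)/def2-SVP, and is set against the gas phase; the barrier is counted from the minimum at the reactant end of the path; up to 0.5 kcal/mol counts as about the same. The calculation finds a barrier of 1.2 kcal/mol in the gas phase for this ring closure. The conductor-like model raises the barrier by 0.9 kcal/mol in acetonitrile and raises it by 0.5 kcal/mol in toluene: the second counts as about the same as in the gas phase. SMD raises the barrier by 1.1 kcal/mol in acetonitrile and raises it by 0.7 kcal/mol in toluene. The conductor-like model and SMD lie within 0.5 kcal/mol of each other in the barrier, for each solvent. Charges are IAO charges. The labelled atoms are N2, C6, C9, N8 and C1, the five atoms of the chain as drawn, and the bonds that change at them are C1-N2, which forms, and C9-C6, C1-N8 and C6-N2, which change order. Signs aside, the labelled atoms bear 0.17 e more charge at the transition state than at the reactant end of the path. Take 100 steps computed alike whose labelled atoms bear over 0.10 e more charge, signs aside, at the transition state: acetonitrile in the conductor-like model lowers the barrier in 62 of them, leaves it about the same in 21 and raises it in 17; this step is among the 17 with the higher barrier; in SMD acetonitrile raises this step's barrier.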